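I start with the drawn structures: `C(CC1CCCCC1)C(=O)N(C[CH:9]=[CH2:2])c1[c:7]c(cc(c1)-c1[nH]c(=O)sc1)NS(=O)(c1cccs1)=O>>c1c2[c:7](c(cc1-c1csc([nH]1)=O)NS(=O)(c1sccc1)=O)[C@@H:9]([CH2:2])CN2C(=O)CCC1CCCCC1`. C7 is the aryl carbon that carries the radical. One ring neighbour of C7 bears the amide nitrogen. The other ring neighbour bears the sulfonamide nitrogen. The amide nitrogen also carries the allyl group: a methylene, then C9, then the terminal C2. So the alkene hangs from the atom next to C7. C9 carries one hydrogen and C2 carries two.

The reaction is a five-membered ring closure by an aryl radical on an allyl group.

Which bonds change? I settle that now. C9-C7 forms. C2-C9 becomes single, and C2 carries the radical in the product.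

The forecaster thought the aryl radical very reactive. It reasoned that a carbon-carbon pi bond would be traded for a strong sigma bond. The forecaster assumed that the reactant would lie folded towards the alkene. It expected the cost to be mostly the intrinsic one, with a small addition from closing the tether. The forecaster reasoned that ring constraints would make the forming bond a little shorter than in open additions.

Now the transition state. How far apart are the two carbons? The optimised structure has a C9-C7 separation of 2.34 Å in the transition structure. The guess of 2.28 Å for C9-C7 lay 0.06 Å too short.

What about the alkene bond? I compare three structures here, and the calculation returns C2-C9 of length 1.33 Å in the path's first minimum, C2-C9 at 1.34 Å in the transition structure and C2-C9 at 1.49 Å at the end of the path.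

Next I need the height. Counting starts at the minimum at the start of the path, in gas-phase electronic energy. The origin of the energies and structures is a neural network potential, OrbMol v2.

The calculation finds a 1.3 kcal/mol barrier. The blind forecast of 6.0 kcal/mol for the barrier came out 4.7 kcal/mol too high. A single initial conformer underlies the barrier.

One question remains: where does the step finish? Beyond the transition state comes a reaction energy of -36.4 kcal/mol between the path's two minima. The potential aims to copy ωB97M-V/def2-TZVPD.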